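The 3-chlorophenyl member: `CC(C)(c1cccc(Cl)c1)[C:2]#[CH:7].C[S:1][OH:9]>>CC(C)(c1cccc(Cl)c1)/[CH:2]=[CH:7]/[S@:1](C)=[O:9]`. The cyclopropyl member: `CC(C)(C1CC1)[C:2]#[CH:7].C[S:1][OH:9]>>CC(C)(C1CC1)/[CH:2]=[CH:7]/[S@@:1](C)=[O:9]`.

The two reactions shown share their class: either one, taken from left to right as drawn, is a syn addition of a sulfenic acid to an alkyne over five centres, giving the vinyl sulfoxide.

The single change between the two structures is one group: the 3-chlorophenyl member carries a 3-chlorophenyl group where the cyclopropyl member carries a cyclopropyl group. On the left-hand side of either member stand two molecules: a terminal alkyne with its triple bond between C2 and C7, and a sulfenic acid in which S1 bears a methyl group and the hydroxyl group O9-H9. C7 is the terminal alkyne carbon; C2 is bonded to a saturated carbon that bears two methyl groups and the changed group. On the right-hand side stands one molecule, a vinyl sulfoxide. It has two bonds that the left-hand side lacks: C2-H9 and C7-S1. The O9-H9 bond is gone. C2-C7, drawn triple on the left-hand side, is drawn double on the right-hand side, and the sulfur-oxygen bond, drawn single on the left-hand side, is drawn double on the right-hand side. On both sides, the saturated carbon separates the changed group from C2, so the group stands further off from the atoms whose bonds change, in the 3-chlorophenyl member and the cyclopropyl member alike.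

Reactants and products keep the structures optimised at B3LYP-D3(BJ)/def2-SVP, where their harmonic frequencies are computed as well; right-hand side less left-hand side, taken between the separate, relaxed molecules of the two sides: that is either member's reaction energy; only the kind of energy changes; level and medium stay B3LYP-D3(BJ)/def2-SVP and the gas phase; lower means further towards the negative; at 1.0 kcal/mol or less apart, two reaction energies are too close to call; each free energy is that of ideal gases at 1 atm and 298.15 K; two molecules end as one in both reactions: translation and rotation are given up for vibration, a loss of entropy that the free energy counts and the electronic energy does not. For the reaction energy in electronic energy the calculation returns -26.5 kcal/mol for the 3-chlorophenyl member and -25.4 kcal/mol for the cyclopropyl member; the difference comes to 1.1 kcal/mol, and the lower value belongs to the 3-chlorophenyl member. In free energy, -11.0 kcal/mol is computed as the reaction energy of the 3-chlorophenyl member, -10.3 kcal/mol as that of the cyclopropyl member; the two differ by 0.7 kcal/mol: too close to call. On paper, the cyclopropyl member's reaction forwards and the 3-chlorophenyl member's backwards add up to an exchange, whose energy is the cyclopropyl member's reaction energy less the 3-chlorophenyl member's. On going from electronic energy to free energy the reaction energy of the 3-chlorophenyl member shifts by +15.5 kcal/mol, the one of the cyclopropyl member by +15.1 kcal/mol; with its sign, the difference is +1.1 kcal/mol before and +0.7 kcal/mol after the change, 0.4 kcal/mol apart. Within the class (279 counted pairs from 200 reactions), a pair's difference changes by a median of 0.4 kcal/mol, against 14.5 kcal/mol for a reaction energy alone, both as sizes; in eight pairs out of ten the change is 0.7 kcal/mol or less; ranking is possible in electronic energy for 191 pairs: in free energy the ranking comes out the same in 178, opposite in none, too close to call in 13; the pairs counted for the class include this pair. For one more pair from the class, the difference in electronic energy is kept as the estimate in free energy, with 0.7 kcal/mol either way covering eight cases out of ten; of the 191 ranked pairs the ranking survives in 178; for a single reaction energy the median shift is 14.5 kcal/mol: at least twice a difference's 0.4 kcal/mol; agreement between the two settings is counted; the accuracy of the harmonic treatment is a separate matter. Held against that rule, this pair's difference changes by 0.4 kcal/mol, within the rule's 0.7 kcal/mol; the 3-chlorophenyl member lies lower in electronic energy, while in free energy no lower member can be named.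

How often such an estimate holds was counted on some computed cases of the class; for further cases it may hold less often.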